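In `[H]/N=[C:7](\[C:6](C)=[CH:9]/C)[NH:8]O>>[H]/N=[C:7]1\[C-:6](C)[C@H:9](C)[N@H+:8]1O`, N8-C9 is the bond to be made and C6-C9 is the double bond that drops to a single bond. The class of this step gathers steps that start from one molecule, drawn from a public data set and recomputed alike, in each of which, as here, a carbon-nitrogen bond forms and a carbon-carbon double bond becomes a single bond. The class takes in which changing bonds share an atom and leaves out all else in a structure; in size the members go up to 10 non-hydrogen atoms. The reactant is an open-chain amidine, neutral as drawn, with no formal charge on any atom. Its centre is C7, which carries a double bond to an unlabelled nitrogen bearing one hydrogen, and single bonds to N8 and C6. N8 bears one hydrogen and a hydroxy group. C6 bears a methyl group and is doubly bonded to C9, which bears one hydrogen and a methyl group. The atoms N8, C7, C6 and C9 form an unbranched chain, so a bond between its two ends closes a ring. The product is a four-membered ring of C7, C6, C9 and N8, drawn with two opposite formal charges. N8 now has four bonds, to C7, C9, oxygen and hydrogen, and bears the positive charge, with its configuration drawn. C6 bears the negative charge. C9 is now a drawn stereocentre with four single bonds. Electronic energies in the gas phase, barriers from the minimum at the reactant end of the path; both levels on geometries from B3LYP-D3(BJ)/def2-SVP. From B3LYP-D3(BJ)/def2-SVP to ωB97M-V/def2-TZVP this step's barrier goes from 65.6 kcal/mol to 66.8 kcal/mol: by +1.2 kcal/mol. The 96 steps of its class computed alike show -0.5 kcal/mol in the median for that change, eight of ten between -3.4 kcal/mol and +2.8 kcal/mol: this step lies inside that span. The class's median move is small, -0.5 kcal/mol, so it is the allowance that counts; what carries over to a next step computed alike is the barrier at B3LYP-D3(BJ)/def2-SVP plus the class's median, with an allowance of 3.3 kcal/mol, as an estimate of the barrier at ωB97M-V/def2-TZVP: of the steps counted, eight of ten or more bear that out. For this step the sum of 65.6 kcal/mol and the median is 65.1 kcal/mol; the barrier at ωB97M-V/def2-TZVP is 66.8 kcal/mol, 1.7 kcal/mol away, within the allowance; without the median the distance is 1.2 kcal/mol; for this one step adding the median widens the miss. This step belongs to the 96 steps counted.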